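What sits on the reacting atoms, and what can you read off before any calculation? Start with the step as drawn: `C[S@:4](=O)[O:6][CH2:5][C:9](c1ccccc1F)=[CH2:8]>>C[S@@:4](=O)([CH2:8][C:9](c1ccccc1F)=[CH2:5])=[O:6]`. As drawn, from left to right, this step is a [2,3] rearrangement of an allyl sulfinate to an allyl sulfone.

On the left, you find sulfur S4 carrying a methyl group and a doubly bonded oxygen, and its third neighbour is O6. O6 is tied to C5, a methylene carbon. C5 is joined to C9, which bears a fluorophenyl ring with the fluorine ortho to C9, and C9 is double-bonded to the methylene carbon C8.

What stands on the right? You have a sulfone: S4 holds the methyl group, two doubly bonded oxygens and C8 as its fourth neighbour. C8 is a methylene carbon between S4 and C9, and C5 is the terminal methylene of the double bond.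

Which bond is new? C8-S4 forms. Which bond is gone? C5-O6 breaks. O6-S4 rises to a double bond. C9-C5 rises to a double bond. C8-C9 drops to a single bond. At the transition state, S4, O6, C5, C9 and C8 make a ring of five atoms.

Both levels are run on one set of geometries, from B3LYP-D3(BJ)/def2-SVP; by reaction energy is meant the difference between the reactant and the product, each at its lowest located minimum; electronic energies in the gas phase are used throughout. This step's reaction energy reads -9.5 kcal/mol at M06-2X/def2-TZVP and -11.7 kcal/mol at ωB97M-V/def2-TZVP, a shift of -2.2 kcal/mol. In this class, with 97 steps counted, the same change of level shifts the reaction energy by -2.1 kcal/mol in the median, by -2.4 kcal/mol to -1.8 kcal/mol in eight of ten; this step, one of those counted, lies inside that span. On a further step of the class, take 2.1 kcal/mol off the value at M06-2X/def2-TZVP, and the result estimates its reaction energy at ωB97M-V/def2-TZVP, allowing 0.3 kcal/mol (how far the span above reaches from its median); it is the shift's spread that the margin measures: how near either level comes to the true value is another matter. Worked on this step, -9.5 kcal/mol less 2.1 kcal/mol makes -11.6 kcal/mol; at ωB97M-V/def2-TZVP the calculation gives -11.7 kcal/mol; the difference, 0.1 kcal/mol, is inside the margin.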